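`C[C@@H]1[C@@H](CO)[C@H:9]2[CH:3]=[CH:2][C@@H:7]1[N:8]=[N:4]2`

The reacting carbons C7 and C9 each carry one hydrogen and no substituent. The methyl group stands on the saturated carbon next to C7, and the hydroxymethyl group stands on the saturated carbon next to C9. The reactant holds a six-membered carbon ring. A bridge of two doubly bonded nitrogens, N8 and N4, spans C7 and C9, and the alkene C3-C2 links the same two carbons on the other side. The step as drawn is `C[C@@H]1[C@@H](CO)[C@H:9]2[CH:3]=[CH:2][C@@H:7]1[N:8]=[N:4]2>>C[C@@H]1[C@@H](CO)[CH:9]=[CH:3][CH:2]=[CH:7]1.[N:8]#[N:4]`.

As drawn, from left to right, this step is a retro-Diels-Alder loss of dinitrogen from the bridged adduct of an azine and an alkene or allene.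

C7-N8 and N4-C9 break. N8-N4 rises to a triple bond, C3-C2 drops to a single bond, and C7-C2 and C9-C3 each rise to a double bond, which gives the conjugated diene of the product.

From these structures the forecaster reasoned that doubly bonded nitrogens would pass readily into dinitrogen. It expected conjugation to be gained in the same motion. The forecaster argued that a cage with an extra double bond should give up its nitrogen easily. The methyl and hydroxymethyl groups were expected to change little. For the overall energy, the forecaster reasoned that the new triple bond and the conjugated diene should outweigh the two carbon-nitrogen single bonds lost.

In what follows, energies are given in electronic energy at ωB97M-V/def2-TZVP//B3LYP-D3(BJ)/def2-SVP in the gas phase and a barrier is counted from the reactant at its lowest located minimum, unless something else is named. For the passage over the saddle point, the calculation gives a barrier of 10.2 kcal/mol in electronic energy above the reactant at its lowest located minimum at ωB97M-V/def2-TZVP//B3LYP-D3(BJ)/def2-SVP in the gas phase. The blind forecast of 20.0 kcal/mol for the barrier in electronic energy above the reactant at its lowest located minimum at ωB97M-V/def2-TZVP//B3LYP-D3(BJ)/def2-SVP in the gas phase proved 9.8 kcal/mol too high.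

The minimum at the reactant end of the path is a starting point of its own, and from it the climb comes out as a barrier of 10.0 kcal/mol in electronic energy above the minimum at the reactant end of the path at ωB97M-V/def2-TZVP//B3LYP-D3(BJ)/def2-SVP in the gas phase.

The next question is how the number depends on the method. Level after level on the same structures (the saddle point and the minima on both sides, from B3LYP-D3(BJ)/def2-SVP), the barrier in electronic energy above the reactant at its lowest located minimum in the gas phase reads 8.0 kcal/mol at B3LYP-D3(BJ)/def2-SVP, 9.0 kcal/mol at M06-2X/6-311+G(d,p), 10.0 kcal/mol at M06-2X/6-31G(d), 10.6 kcal/mol at ωB97X-D/6-311+G(d,p) and 10.2 kcal/mol at ωB97M-V/def2-TZVP. Measured against the level of the geometries, from B3LYP-D3(BJ)/def2-SVP to M06-2X/6-31G(d)//B3LYP-D3(BJ)/def2-SVP the barrier, counted from the reactant at its lowest located minimum, rises by 2.0 kcal/mol; both barriers are in electronic energy in the gas phase. Likewise, from B3LYP-D3(BJ)/def2-SVP to ωB97X-D/6-311+G(d,p)//B3LYP-D3(BJ)/def2-SVP the barrier, counted from the reactant at its lowest located minimum, rises by 2.6 kcal/mol; both barriers are in electronic energy in the gas phase.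

Continuum solvent models come last, one solvent at a time. With the first of them, at B3LYP-D3(BJ)/def2-SVP, in electronic energy, a conductor-like polarizable continuum model of toluene in place of the gas phase moves the barrier, counted from the reactant at its lowest located minimum, by 0.5 kcal/mol: the two values count as about the same. Next, at B3LYP-D3(BJ)/def2-SVP, in electronic energy, the SMD (solvation model based on density) continuum model of toluene in place of the gas phase moves the barrier, counted from the reactant at its lowest located minimum, by 0.8 kcal/mol: the two values count as about the same. For the second solvent, at B3LYP-D3(BJ)/def2-SVP, in electronic energy, a conductor-like polarizable continuum model of acetonitrile in place of the gas phase moves the barrier, counted from the reactant at its lowest located minimum, by 0.9 kcal/mol: the two values count as about the same. Finally, at B3LYP-D3(BJ)/def2-SVP, in electronic energy, the SMD (solvation model based on density) continuum model of acetonitrile in place of the gas phase raises the barrier, counted from the reactant at its lowest located minimum, by 1.4 kcal/mol.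

The step leads on to the diene and dinitrogen. The path ends with a reaction energy of -36.9 kcal/mol in electronic energy between the minima at the two ends of the path at ωB97M-V/def2-TZVP//B3LYP-D3(BJ)/def2-SVP in the gas phase. The step has a reaction energy of -35.2 kcal/mol in electronic energy between the minima at the two ends of the path at B3LYP-D3(BJ)/def2-SVP in the gas phase. The reaction comes with a reaction energy of -37.9 kcal/mol in electronic energy between the separate, relaxed molecules of the two sides at ωB97M-V/def2-TZVP//B3LYP-D3(BJ)/def2-SVP in the gas phase. The blind forecast of -55.0 kcal/mol for the reaction energy in electronic energy between the separate, relaxed molecules of the two sides at ωB97M-V/def2-TZVP//B3LYP-D3(BJ)/def2-SVP in the gas phase proved 17.1 kcal/mol too low.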